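The question is how high the barrier stands on each of the four paths that join the diene `C=CC(=C)C` and the dienophile `C=CC(=O)NC`. In `C[C:4]([CH:5]=[CH2:7])=[CH2:2]` the methyl group sits on C4, next to the terminal carbon C2, while C5 carries a hydrogen and C7 is a methylene end. In `CNC(=O)[CH:3]=[CH2:9]` the amide group sits on C3, and C9 is the methylene end.

Two new bonds must close a ring of six atoms. On the meta paths C7-C9 and C2-C3 form, giving `CNC(=O)[C@H:3]1[CH2:9][CH2:7][CH:5]=[C:4](C)[CH2:2]1`. On the para paths C7-C3 and C2-C9 form, giving `CNC(=O)[C@H:3]1[CH2:7][CH:5]=[C:4](C)[CH2:2][CH2:9]1`. In every case C5-C4 rises to a double bond, and C7-C5, C4-C2 and C9-C3 each drops to a single bond. Meta and para each come with an endo and an exo transition state, and the four paths go by the names exo meta, endo para, endo meta and exo para.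

From these structures the forecaster reasoned that the methyl group on C4 would push density onto C2 and make it the most nucleophilic end of the diene. It reasoned that the amide carbonyl would pull density from the dienophile and leave C9 the most electrophilic end. The forecaster expected that matching C2 with C9 would put both para paths below both meta paths. The forecaster thought that an endo carbonyl would overlap with the developing pi system of the diene. It judged that endo should lie below exo within each pair by a margin smaller than the split between para and meta. The forecaster expected that the barriers would rise from endo para through exo para and endo meta to exo meta.

What follows is electronic energy at ωB97M-V/def2-TZVP on geometries from B3LYP-D3(BJ)/def2-SVP in the gas phase wherever nothing else is named, with each barrier counted from the separated molecules. The blind forecast that the barriers would rise in the order the endo para path, the exo para path, the endo meta path and the exo meta path stays open: the calculation does not settle it: in rising order of the barrier in electronic energy above the separated molecules at ωB97M-V/def2-TZVP//B3LYP-D3(BJ)/def2-SVP in the gas phase: the endo para path, 17.8 kcal/mol, and the endo meta path, 18.0 kcal/mol, and the exo para path, 18.3 kcal/mol, and the exo meta path, 18.7 kcal/mol, about the same.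

The endo para path and the endo meta path lie too close to name a winner, and the barrier in electronic energy above the separated molecules at ωB97M-V/def2-TZVP//B3LYP-D3(BJ)/def2-SVP in the gas phase of the endo para path and that of the endo meta path lie 0.2 kcal/mol apart, which counts as about the same. For the two para paths, the barrier in electronic energy above the separated molecules at ωB97M-V/def2-TZVP//B3LYP-D3(BJ)/def2-SVP in the gas phase of the exo para path and that of the endo para path lie 0.5 kcal/mol apart, which counts as about the same. Across the four paths the calculation finds a range of 0.9 kcal/mol between the lowest and the highest value of the barrier in electronic energy above the separated molecules at ωB97M-V/def2-TZVP//B3LYP-D3(BJ)/def2-SVP in the gas phase in the series.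

Now the transition states themselves. By bond order is meant the Wiberg bond order in the IAO basis, by charge the IAO charge, at B3LYP-D3(BJ)/def2-SVP. The transition state is early in all four paths.

Take the exo meta path: C7-C9 stands at 42% of its change in bond order at the transition state of the exo meta path, and C2-C3 stands at 29% of its change in bond order. The geometry's own functional gives this path a barrier on the exo meta path of 11.9 kcal/mol in electronic energy above the separated molecules at B3LYP-D3(BJ)/def2-SVP in the gas phase.

Turning to the endo para path, C7-C3 stands at 27% of its change in bond order at the transition state of the endo para path, and C2-C9 stands at 43% of its change in bond order. Its counterpart figure is a barrier on the endo para path of 10.4 kcal/mol in electronic energy above the separated molecules at B3LYP-D3(BJ)/def2-SVP in the gas phase.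

For the endo meta path, C7-C9 stands at 43% of its change in bond order at the transition state of the endo meta path, and C2-C3 stands at 29% of its change in bond order. Beside this stands a barrier on the endo meta path of 10.7 kcal/mol in electronic energy above the separated molecules at B3LYP-D3(BJ)/def2-SVP in the gas phase.

In the exo para path, C7-C3 stands at 28% of its change in bond order at the transition state of the exo para path, and C2-C9 stands at 43% of its change in bond order. This path has a barrier on the exo para path of 11.5 kcal/mol in electronic energy above the separated molecules at B3LYP-D3(BJ)/def2-SVP in the gas phase.

Now the products. In rising order of the reaction energy in electronic energy between the separate, relaxed molecules of the two sides at ωB97M-V/def2-TZVP//B3LYP-D3(BJ)/def2-SVP in the gas phase: the endo meta path, -47.1 kcal/mol, and the endo para path, -47.1 kcal/mol, and the exo meta path, -47.1 kcal/mol, and the exo para path, -47.1 kcal/mol, about the same.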